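Student: How high is the barrier of this step, and how far does the number differ from one level of theory to another?

Tutor: Start with the drawing, `[NH2+:6]=[CH-:1].CC(N)[C:8]#[CH:7]>>[H]/[N:6]=[CH:1]/[CH:7]=[CH:8]/C(C)N`. In `[CH-:1]=[NH2+:6]`, C1 carries one hydrogen and a formal negative charge, and its neighbour N6 carries a formal positive charge and two hydrogens, one of them H6. In `[CH:7]#[C:8]C(C)N`, a triple bond joins C7, which carries a hydrogen, to C8, which carries a carbon bearing a methyl group and an amino group. In the product `[H]/[N:6]=[CH:1]/[CH:7]=[CH:8]/C(C)N`, C1 is bonded to C7 and the former H6 sits on C8. So C1-C7 and C8-H6 are the new bonds, and N6-H6 breaks. The C8-C7 link is drawn triple in the reactant and double in the product.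

The saddle point and the minima on both sides were optimised at B3LYP-D3(BJ)/def2-SVP in the gas phase, and every other level is a single point on those geometries. That leaves three questions. How high is the barrier at the geometry's own level? What do the other two levels give? And how far does each of them lie from the geometry's own level?

What follows is electronic energy at B3LYP-D3(BJ)/def2-SVP in the gas phase wherever nothing else is named, with each barrier counted from the separated molecules. The calculation finds a barrier of 6.7 kcal/mol in electronic energy above the separated molecules at B3LYP-D3(BJ)/def2-SVP in the gas phase.

Take the level with the same basis set next: on those same geometries, it gives a barrier of 10.5 kcal/mol in electronic energy above the separated molecules at B3LYP/def2-SVP//B3LYP-D3(BJ)/def2-SVP in the gas phase. With the other functional and the other basis set, the step has a barrier of 12.3 kcal/mol in electronic energy above the separated molecules at M06-2X/def2-TZVP//B3LYP-D3(BJ)/def2-SVP in the gas phase.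

Now the shifts, in that order. Going from B3LYP-D3(BJ)/def2-SVP to B3LYP/def2-SVP//B3LYP-D3(BJ)/def2-SVP, in electronic energy in the gas phase, raises the barrier, counted from the separated molecules, by 3.8 kcal/mol. And going from B3LYP-D3(BJ)/def2-SVP to M06-2X/def2-TZVP//B3LYP-D3(BJ)/def2-SVP, in electronic energy in the gas phase, raises the barrier, counted from the separated molecules, by 5.7 kcal/mol.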